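The forecaster thought first of an allyl group walking from oxygen to the neighbouring ring carbon. The starting ether is `FC(F)[c:10]1c[cH:2][cH:6][cH:8][c:1]1[O:7][CH2:3][CH:9]=[CH2:5]` and what comes out is the ring ketone `FC(F)[C:10]1=C[CH:2]=[CH:6][C@@H:8]([CH2:5][CH:9]=[CH2:3])[C:1]1=[O:7]`. Read off the drawings, the job is plain enough. O7-C3 breaks and C8-C5 forms. The allyl piece turns end for end as it goes, and C8 ends up carrying both a hydrogen and the new side chain. The difluoromethyl group stands on C10, the ring carbon on the other side of C1, and is no part of the bond that forms.

The forecaster reasoned that the main cost of the step should be what the benzene ring gives up on the way to the ketone. It expected that cost to be offset in part by the carbonyl group that forms and by all bonds shifting in one pass. The forecaster judged that the difluoromethyl group would pull electrons from the ring and from oxygen, but that its effect on the barrier should be small. From these points the forecaster concluded that the step should ask for heating without being out of reach, and it guessed its barrier on those lines.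

On geometry, the forecaster argued that oxygen would take up electron density readily as the ketone forms, while the ring carbon would resist becoming tetrahedral. It therefore expected the carbon-oxygen bond to be more broken than the carbon-carbon bond is made, and it guessed the two distances to suit. The forecaster thought the ketone would be less stable than the ether, and its guess for the place of the transition state along the path was central.

Now to the computed saddle point. It is a chair in which six of the labelled atoms form a ring, and it has a single imaginary frequency of 351i cm-1. For the new carbon-carbon contact the optimised structure shows a C8-C5 distance of 2.23 Å at the transition state, on the way to a C8-C5 distance of 1.58 Å at the product end of the path. The blind forecast of 2.20 Å for C8-C5 at the transition state was 0.03 Å too short, which counts as a hit. The ether bond starts from an O7-C3 distance of 1.44 Å at the reactant end of the path, and at the saddle point the calculation finds an O7-C3 distance of 2.17 Å at the transition state. On that distance, the forecast of 1.95 Å for O7-C3 was 0.22 Å too short.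

How far have the two bonds come? A word on the measure used: bond orders are Wiberg bond orders in the IAO basis and charges are IAO charges, at B3LYP-D3(BJ)/def2-SVP. The new bond carries a C8-C5 bond order of 0.36 at the transition state, and the ether bond keeps an O7-C3 bond order of 0.27. Counted as progress, C8-C5 has made 39% of its change in bond order, while O7-C3 has made 71% of its change in bond order. In the calculation, on average the two forming and breaking bonds stand at 55% of their change in bond order. As to where that puts the saddle point, the blind forecast that the transition state would be central holds: this is a central transition state.

That leaves the energies, and for these what follows is free energy (harmonic, 1 atm) at ωB97M-V/def2-TZVP on geometries from B3LYP-D3(BJ)/def2-SVP in the gas phase wherever nothing else is named, with each barrier counted from the minimum at the reactant end of the path. Between ether and ketone there is an 8.0 kcal/mol reaction energy in free energy (harmonic, 1 atm) between the minima at the two ends of the path at ωB97M-V/def2-TZVP//B3LYP-D3(BJ)/def2-SVP in the gas phase. The climb to the chair comes out as a barrier of 36.7 kcal/mol in free energy (harmonic, 1 atm) above the minimum at the reactant end of the path at ωB97M-V/def2-TZVP//B3LYP-D3(BJ)/def2-SVP in the gas phase. The blind forecast of 32.0 kcal/mol for the barrier in free energy (harmonic, 1 atm) above the minimum at the reactant end of the path at ωB97M-V/def2-TZVP//B3LYP-D3(BJ)/def2-SVP in the gas phase was 4.7 kcal/mol too low.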